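Which bonds have to be made and which have to be broken in `COC(=O)C[N+:2](=[CH2:4])[O-:1].N#CC[CH:5]=[CH2:6]>>COC(=O)C[N:2]1[CH2:4][C@@H:5](CC#N)[CH2:6][O:1]1`? Take the new ones to begin with: C4-C5 and O1-C6 are the two bonds that form. Is any bond broken outright? Count the bonds in the drawing and you find none that disappears. C4-N2 drops to a single bond, and C5-C6 drops to a single bond.

Now look at the two partners. On the left you have the nitrone `[CH2:4]=[N+:2]([O-:1])CC(=O)OC`. Read its three reacting atoms in a row: O1 carries a formal negative charge, N2 carries a formal positive charge, and C4 is a methylene end joined to N2 by a double bond. N2 also bears a third substituent, a methylene linked to a methyl ester group, and that arm takes no part in the bond changes. The other partner is `[CH2:6]=[CH:5]CC#N`, a chain with a cyano group at one end and a carbon-carbon double bond at the other. C6 is the terminal methylene of that double bond, and C5 is the inner carbon, which carries the cyanomethyl arm. The cyano group stays as drawn.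

What do you get? The product is `COC(=O)C[N:2]1[CH2:4][C@@H:5](CC#N)[CH2:6][O:1]1`. Walk around its ring: N2, C4, C5, C6, O1 and back to N2, a five-membered ring. N2 and O1 were neighbours in the nitrone and are neighbours in the ring, and as drawn neither bears a formal charge any more.

Which end goes where? C4 pairs with C5, and O1 pairs with C6. So the oxygen ends up on an unsubstituted methylene, and the cyanomethyl arm stands on C5, the ring carbon between C4 and C6. C5 is also the one stereocentre of the product, drawn with a defined configuration.

At the saddle point of this step the reacting atoms O1, N2, C4, C5 and C6 form a ring of five atoms, and the shape of that transition state is endo.

Each number in a solvent rests on single points at the gas-phase geometries, in electronic energy at B3LYP-D3(BJ)/def2-SVP, and is set against the gas phase; the barrier is counted from the complex of the two partners; up to 0.5 kcal/mol counts as about the same. For this step the calculation finds a barrier of 15.6 kcal/mol in the gas phase. In the conductor-like model acetonitrile raises the barrier by 0.4 kcal/mol and toluene raises it by 0.2 kcal/mol: both count as about the same as in the gas phase. In SMD acetonitrile lowers the barrier by 0.1 kcal/mol and toluene raises it by 0.1 kcal/mol: both count as about the same as in the gas phase. Which of the two continuum models is used, the conductor-like one or SMD, moves the barrier by no more than 0.5 kcal/mol for either solvent. The charges are IAO charges. The labelled atoms are O1, N2 and C4 of the nitrone and C5 and C6 of the partner with the cyano group, and at them C4-C5 and O1-C6 form, and C4-N2 and C5-C6 drop to a single bond. Signs aside, the labelled atoms bear 0.29 e less charge at the transition state than at the reactant end of the path. In every 100 steps computed alike whose labelled atoms bear over 0.10 e less charge, signs aside, at the transition state, acetonitrile in the conductor-like model lowers the barrier in 31, raises it in 33 and leaves it about the same in 36: this step belongs to the 36 with about the same barrier; in SMD acetonitrile leaves this step's barrier about the same.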